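`c1ccc([C:1]#[N+:4][S-:9])cc1.c1coc(C[C:5]#[CH:3])n1>>c1ccc(-[c:1]2[n:4][s:9][cH:3][c:5]2Cc2ncco2)cc1`

`c1ccc([C:1]#[N+:4][S-:9])cc1.FC(F)(F)C[C:5]#[CH:3]>>FC(F)(F)C[c:5]1[c:1](-c2ccccc2)[n:4][s:9][cH:3]1`

As drawn, from left to right, either reaction is a 1,3-dipolar cycloaddition of a nitrile sulfide to an alkyne.

What stays the same in both reactions is the nitrile sulfide. It carries a phenyl ring on C1, and C1 is triply bonded to N4, which bears a formal positive charge; N4 is bonded to S9, which bears a formal negative charge. The oxazol-2-yl member and the trifluoromethyl member also share the reacting part of the alkyne partner: a terminal triple bond, C5-C3, with a hydrogen on C3 and a methylene carbon on C5.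

The same bonds are drawn as forming in the two reactions: C1-C5 and S9-C3. No bond is drawn as breaking. C1-N4 and C5-C3, the two triple bonds of the drawn reactants, stand as ring bonds in the products.

The one group that is changed hangs on the methylene carbon. In the oxazol-2-yl member it is an oxazole ring, attached through the ring carbon that lies between its oxygen and its nitrogen. In the trifluoromethyl member it is a carbon bearing three fluorines. This group stands on no reacting atom and next to none of the atoms that form a new bond: the methylene carbon lies between it and C5.

Each product is a five-membered isothiazole ring. Its ring atoms run C1, N4, S9, C3, C5, with the phenyl ring on C1, a hydrogen on C3 and the methylene carbon with its group on C5.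

The zero of both barriers is the separated molecules; which barrier is the lower is said only for gaps over 1.0 kcal/mol; all barriers here are electronic energies from one level, B3LYP-D3(BJ)/def2-SVP; no structure is optimised anew in the solvent model: the geometries are the gas-phase ones.

In the gas phase the barrier is 5.9 kcal/mol for the oxazol-2-yl member and 7.5 kcal/mol for the trifluoromethyl member: the two lie 1.6 kcal/mol apart, and the oxazol-2-yl member has the lower barrier.

For the oxazol-2-yl member the barrier in a conductor-like polarizable continuum model of toluene is 7.1 kcal/mol, for the trifluoromethyl member it is 8.7 kcal/mol; between the two lies a gap of 1.6 kcal/mol, the oxazol-2-yl member being the lower.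

From the gas phase to the conductor-like model of toluene the oxazol-2-yl member's barrier moves by +1.2 kcal/mol and the trifluoromethyl member's by +1.2 kcal/mol: taken as the trifluoromethyl member's barrier less the oxazol-2-yl member's, the gap is +1.6 kcal/mol before the change and after, the same to the tenth.

With 383 pairs of 291 reactions of this class counted, barriers move by 1.2 kcal/mol in the median, gaps by 0.1 kcal/mol, each taken without its sign; in eight of ten pairs the gap moves by 0.3 kcal/mol at most; where the gap is called in the gas phase, in 134 pairs, the order holds in the conductor-like model of toluene in 121, turns in none and is too close to call in 13; this pair is among those counted.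

When a further pair of the class is taken up, take the gap in the gas phase as the estimate of the gap in the conductor-like model of toluene, usually to within 0.3 kcal/mol; a single barrier is another matter: its median move, 1.2 kcal/mol, is at least twice the gap's, 0.1 kcal/mol; none of these numbers says how accurate the continuum model is.

Here the gap moves by 0.0 kcal/mol, which is within the allowance of 0.3 kcal/mol; and the order stands: the lower barrier is the oxazol-2-yl member's in the gas phase and in the conductor-like model of toluene.

How often such an estimate holds was counted on some computed cases of the class; for further cases it may hold less often.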